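`CC(=O)N[C@@H](C[C:7](c1ccco1)=[O:6])c1ccccc1.[FeH2:9]<-1<-2(<-[C-]#[O+])<-[NH:5](CC[P:4]1(C(C)C)C(C)C)CC[P:1]2(C(C)C)C(C)C`

On both sides of the step the phenyl ring, the furan ring and the acetylamino group of the ketone stay as they are, Fe9 keeps H9a, N5, P1 and P4, and N5 keeps H5. The step joins a furyl ketone and an iron dihydride pincer complex: `CC(=O)N[C@@H](C[C:7](c1ccco1)=[O:6])c1ccccc1.[FeH2:9]<-1<-2(<-[C-]#[O+])<-[NH:5](CC[P:4]1(C(C)C)C(C)C)CC[P:1]2(C(C)C)C(C)C>>CC(=O)N[C@@H](C[C@@H:7](c1ccco1)[O-:6])c1ccccc1.[FeH+:9]<-1<-2(<-[NH:5](CC[P:4]2(C(C)C)C(C)C)CC[P:1]1(C(C)C)C(C)C)<-[C-]#[O+]`. The step is the shift of a hydride from a pincer complex of iron to a carbonyl group, as far as the ion pair. Reading the metal first, the ligands on Fe9 at the start include carbon monoxide and an amine pincer with two diisopropylphosphino arms. Both energies and geometries were produced by a neural network potential, OrbMol v2.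

The ketone carries its carbonyl group at C7, between the furan ring and a methylene group, and O6 is the carbonyl oxygen. The carbon beyond that methylene group holds the phenyl ring and the acetylamino nitrogen. On the metal side, H9b and H9a both sit on Fe9, and H5 sits on N5 of the pincer. After the step C7 holds the former H9b, the furan ring, the methylene group and O6, with a negative charge on O6 and a positive charge on Fe9.

Which atoms change partners? As drawn, C7-H9b forms while Fe9-H9b breaks. Do the partners start apart? The two drawn molecules form a single complex at the start. Which spin state applies? The complex was taken as a singlet throughout. Where does H9b stand on its way from Fe9 to C7, does H5 take part, and does H9b let go of Fe9 entirely?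

No bond lengths are given for the start and the end, as too few were checked. C7-H9b comes to 1.63 Å at the saddle, and Fe9-H9b stands at 1.67 Å at the saddle point. O6···H5 is 2.02 Å in the transition structure, and at the transition state N5-H5 reads 1.03 Å. At the transition state O6-C7 reads 1.25 Å, and Fe9-H9a is 1.54 Å at the transition state. Fe9-N5 reads 2.07 Å at the saddle point, and Fe9-P4 is 2.22 Å in the transition structure. The step ends at an ion pair, in which O6 is held by H5 on N5. At the end H9b still bridges to Fe9, though the drawing shows no bond.

What does the shift cost? OrbMol v2 was fitted to ωB97M-V/def2-TZVPD; a small network taught at that level on similar steps corrected the electronic energies. Electronic energies hold no zero-point energy, while a hydrogen moves in this step. Gas-phase electronic energy is meant, measured from the starting minimum. The step climbs over a 6.1 kcal/mol barrier. The barrier starts from one arrangement and conformer of the partners, and a lower one may exist. End minus start comes to 0.7 kcal/mol, and the two count as level. Only this one step of the cycle was computed.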